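In `CC(=O)[CH:3]=[N+:1]=[N-:9].CCO[C:7](C)=[CH2:6]>>CCO[C@@:7]1(C)[C@H:3](C(C)=O)[N:1]=[N:9][CH2:6]1` two bonds have to be made: C3-C7 forms and N9-C6 forms, while C3-N1 drops to a single bond and C7-C6 drops to a single bond. As drawn, from left to right, this step is a 1,3-dipolar cycloaddition of a diazo compound to an alkene. The diazo compound is `CC(=O)[CH:3]=[N+:1]=[N-:9]`. Its chain of three atoms runs from C3 through N1 to N9, with a double bond between C3 and N1 and another between N1 and N9. N1 carries a formal positive charge and N9 a formal negative charge. C3 carries one hydrogen and an acetyl group, whose carbonyl carbon is joined directly to C3. The alkene is `[CH2:6]=[C:7](C)OCC`. Its double bond lies between C7 and C6, and the two ends differ. C7 carries a methyl group and an ethoxy group, the latter bound through its oxygen, and has no hydrogen. C6 is a methylene end with two hydrogens. The labels pair the atoms: C3, the carbon of the diazo compound, meets C7, the substituted end of the alkene, and the terminal nitrogen N9 meets the methylene end C6. The product `CCO[C@:7]1(C)[CH2:6][N:9]=[N:1][C@H:3]1C(C)=O` is a five-membered ring of C3, N1, N9, C6 and C7, with a double bond between N1 and N9 and no formal charges. In it, C3 bears its hydrogen and acetyl group beside N1 and C7, and C7 bears its methyl and ethoxy groups beside C3 and C6. Both C3 and C7 are drawn as stereocentres, and the acetyl and ethoxy groups stand on neighbouring ring atoms. Gas phase, electronic energies, barriers from the separated molecules; the geometries come from B3LYP-D3(BJ)/def2-SVP. At B3LYP-D3(BJ)/def2-SVP this step's barrier is 19.7 kcal/mol, at B3LYP-D3(BJ)/def2-TZVP 24.0 kcal/mol: a move by +4.3 kcal/mol. That move has a median of +2.9 kcal/mol in its class (633 steps computed alike) and runs from +2.1 kcal/mol to +4.3 kcal/mol in eight of ten: this step lies at the upper edge of that span. Add the class's median to a barrier at B3LYP-D3(BJ)/def2-SVP: in eight of ten or more of these steps the sum lay within 1.4 kcal/mol of the barrier at B3LYP-D3(BJ)/def2-TZVP; on a next step of the class allow for as much. For this step too the sum came within the allowance: 22.6 kcal/mol, 1.4 kcal/mol from its barrier at B3LYP-D3(BJ)/def2-TZVP.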